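Groups first, straight off the drawing: `N#CC[C:9]#[N+:6][S-:7].C[C:4](C)=[CH:8]c1ncco1>>C[C:4]1(C)[S:7][N:6]=[C:9](CC#N)[C@H:8]1c1ncco1`. As drawn, from left to right, this step is a 1,3-dipolar cycloaddition of a nitrile sulfide to an alkene.

The dipole partner is the chain of C9, N6 and S7. C9 is triple-bonded to N6, N6 carries the formal plus charge, and S7 is the terminal atom with the formal minus charge. C9 also carries a cyanomethyl group: a methylene that links C9 to a cyano group. That cyano group is a second carbon-nitrogen triple bond in the molecule, and the product shows it unchanged.

The alkene partner has its double bond between C4 and C8. C4 carries two methyl groups and no hydrogen. C8 carries one hydrogen and an oxazole ring, joined through the ring carbon that stands between the ring oxygen and the ring nitrogen. The oxazole is drawn the same on both sides of the arrow.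

Two bonds form. C9-C8 is the new carbon-carbon bond, joining the cyanomethyl-bearing end of the dipole to the oxazole-bearing alkene carbon. S7-C4 is the new carbon-sulfur bond, joining the sulfur end to the carbon with the two methyl groups. C8-C4 drops to a single bond. C9-N6 is triple on the left and double on the right.

The product is drawn neutral, and what is new in it is a five-membered ring of sulfur, nitrogen and three carbons. C4 now bears sulfur and its two methyl groups, C8 is a stereocentre bearing hydrogen and the oxazole, and C9 bears the cyanomethyl group and a double bond to nitrogen.

In this class two molecules meet at the saddle point; level, geometries and harmonic frequencies: B3LYP-D3(BJ)/def2-SVP, gas phase; both barriers count from the separated molecules. Zero-point energy is what a molecule's vibrations keep at absolute zero; a barrier takes in its change from starting point to saddle point. A correction of +1.1 kcal/mol leads from 2.0 kcal/mol in electronic energy to 3.1 kcal/mol with zero-point energy. 491 reactions of the class are counted: their median correction is +1.0 kcal/mol, and four of five run from +0.7 kcal/mol to +1.3 kcal/mol. Among these reactions a correction of +1.0 kcal/mol brought the electronic barrier to the one with zero-point energy, within a margin of 0.3 kcal/mol, in at least four cases in five. Here: 3.0 kcal/mol by the sum, 3.1 kcal/mol by the calculation: 0.1 kcal/mol apart, inside the margin.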